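The bonds to be made and broken are read off `CC[C:1]#[N+:6][CH2-:8].FC(F)(F)[C:5]#[CH:7]>>CC[C:1]1=[N:6][CH2:8][C:5](C(F)(F)F)=[CH:7]1`: C1-C7 and C8-C5 form, and no bond breaks outright. C7-C5 drops to a double bond.

Which atoms carry these bonds? One partner, `[CH2-:8][N+:6]#[C:1]CC`, has an ethyl group on C1. C1 is triple-bonded to N6, which bears the formal plus charge, and N6 is joined to C8, a methylene end with the formal minus charge. The other partner, `[CH:7]#[C:5]C(F)(F)F`, is an alkyne: C5 bears the trifluoromethyl group and C7 bears the terminal hydrogen.

How do the two partners join? C1 and C8 are the two ends of the chain of three atoms C1, N6 and C8, and C5 and C7 are the two ends of the alkyne unit. Each end of the one unit bonds to one end of the other. The ring of `CC[C:1]1=[N:6][CH2:8][C:5](C(F)(F)F)=[CH:7]1` has five atoms: C1, N6, C8, C5 and C7.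

Which end goes to which? As drawn, the trifluoromethyl carbon C5 is bonded to the methylene carbon C8, and C7, with its hydrogen, is bonded to C1, with its ethyl group.

What does the ring look like as drawn? C1 keeps the ethyl group and is double-bonded to N6. N6 is singly bonded to C8, which stands as a ring methylene between N6 and C5. C5 keeps the trifluoromethyl group and is double-bonded to C7. The formal charges of `[CH2-][N+]#CCC` are gone, and the ring as drawn is neutral.

What does this step cost?

Energies are electronic, at B3LYP-D3(BJ)/def2-SVP; the barrier is counted from the complex of the two partners; each number in a solvent rests on single points at the gas-phase geometries and is set against the gas phase; 0.5 kcal/mol or less counts as about the same. For this step the calculation finds a barrier of 3.8 kcal/mol in the gas phase. In the conductor-like model acetonitrile lowers the barrier by 0.8 kcal/mol and toluene lowers it by 0.4 kcal/mol: the second counts as about the same as in the gas phase. In SMD acetonitrile lowers the barrier by 0.6 kcal/mol and toluene lowers it by 0.2 kcal/mol: the second counts as about the same as in the gas phase. For each solvent the two continuum models, the conductor-like one and SMD, give barriers within 0.5 kcal/mol of each other.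

Charges are IAO charges. The labelled atoms as drawn are C1 and N6 of the triple bond, the methylene carbon C8 and the alkyne carbons C5 and C7; at them C1-C7 and C8-C5 form and C7-C5 drops to a double bond. Signs aside, the labelled atoms bear about as much charge at the transition state as at the reactant end of the path. Of every 100 steps computed alike whose labelled atoms bear about as much charge, signs aside, at the transition state, acetonitrile in the conductor-like model lowers the barrier in 48, leaves it about the same in 35 and raises it in 17: this step is one of the 48 with the lower barrier; in SMD acetonitrile lowers this step's barrier.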